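On seeing `[c:3]1(-c2ccccc2)[cH:5][c:8](nc([n:11]1)SC1CCCCC1)[O:7][C:6](C)(C)[CH:4]=[CH2:2]>>C1C(CCCC1)SC1[N:11]=[C:3]([C@@H:5]([CH2:2][CH:4]=[C:6](C)C)[C:8](=[O:7])N=1)c1ccccc1`, the forecaster reasoned that the two methyl groups on C6 would make the C6-O7 bond weak.

What happens here is a Claisen rearrangement of an allyl aryl ether.

The drawing itself is plain enough. O7 joins the ring carbon C8 to C6, and C6 carries two methyl groups and the vinyl carbons C4 and C2. The ring carbon C5 bears one hydrogen and sits between C8 and C3, and C3 carries the phenyl group. The C6-O7 bond breaks and the C2-C5 bond forms. In the product C8 is a carbonyl carbon bonded to O7, C6 and C4 share a double bond, C2-C4 has dropped to a single bond, and C5 holds the chain through C2.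

The forecaster thought that the allyl fragment would find support at its substituted end. It argued that an electron-poor ring would make the ring oxide a good leaving fragment. It judged that the amide-like carbonyl of the product should help as well. The forecaster concluded that these features should lower the barrier.

The forecaster pictured a transition state with an allyl cation fragment sitting over a ring oxide. From that picture C6-O7 was expected to be stretched past the distance in simple systems. The forming C2-C5 bond should lag at a greater distance, since the terminal methylene carbon would have to attack a ring carbon that had only partly lost its aromatic character.

Now for the calculation. The neural network potential OrbMol v2 provided structures and energies. The zero is the starting minimum, with gas-phase electronic energy, save where noted.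

For the overall balance of the step, the calculation gives a 5.7 kcal/mol reaction energy between the two end minima. The reactant faces a barrier that comes to 35.6 kcal/mol. The blind guess of 29.0 kcal/mol for the barrier ended up 6.6 kcal/mol too low. The path started from a single starting conformer.

Next comes the structure at the top of that climb. GFN2-xTB supplied the bond orders, of Wiberg's kind. Around the ring, the saddle point shows a C8-C5 bond order of 1.18 at the transition state, a C5-C3 bond order of 1.25 and a C3-N11 bond order of 1.48. The oxygen on the ring carries an O7-C8 bond order of 1.46. Along the allyl chain, the same structure has a C4-C6 bond order of 1.38 beside a C2-C4 bond order of 1.51.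

On the oxygen side, the saddle point has a C6-O7 bond order of 0.24. The reactant shows C6-O7 measuring 1.46 Å at the reactant end, and the saddle point shows a C6-O7 length of 2.13 Å in the transition state. The forecast of 2.35 Å for C6-O7 ended up 0.22 Å too long.

On the ring-carbon side, the saddle point has a C2-C5 bond order of 0.31. The product shows a C2-C5 length of 1.56 Å in the path's last minimum, and the saddle point shows C2-C5 of length 2.22 Å at the saddle point. The guess of 2.50 Å for C2-C5 turned out 0.28 Å too long. The potential was fitted to ωB97M-V with def2-TZVPD. The energy of the saddle point was lowered by three tenths of a kcal/mol, to agree with DFT on like steps.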